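What could the forecaster see, and what was hidden? It had the drawn reaction `[H]/N=[C:9](\C)[CH:8](N)[CH:4](O)[OH:6]>>N/[CH:8]=[CH:4]/O.[H]/N=[C:9](/C)[OH:6]`, the list of bonds that change, and the method. It had no energy, no length and no bond order.

What do the structures themselves say? In the reactant `[H]/N=[C:9](\C)[CH:8](N)[CH:4](O)[OH:6]`, C9 is the imine carbon and bears a methyl group. C8 bears an amino group. C4 bears two hydroxyl groups, one of them O6. On the product side stand two molecules, `N/[CH:8]=[CH:4]/O` and `[H]/N=[C:9](/C)[OH:6]`. Between the two pictures C9-O6 forms, C8-C9 breaks and C4-O6 breaks. C4-C8 rises to a double bond. The four reacting atoms C4, C8, C9 and O6 make a ring of four at the transition state.

How did the forecaster reason toward a barrier? The forecaster pictured a polar four-centre shift in which the imine carbon should welcome the incoming oxygen. It reasoned that the positive character on the fragment of C4 and C8 would be spread onto the remaining hydroxyl group and the amino group. That help was expected to make the shift cheaper than an unassisted one. The forecaster held that cleaving a carbon-carbon single bond and moving an oxygen in one step should still cost a good deal.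

Where did it place the transition state? The forecaster assumed that the two sides would lie close in energy. It reasoned that both breaking bonds would be stretched while the new carbon-oxygen bond was still weak. The forecaster concluded that the transition state should be central. It expected the stretch of C4-O6 to exceed that of C8-C9.

What does the geometry of the saddle point look like? The calculation gives 1.71 Å for C9-O6 and 1.69 Å for C8-C9 and 2.12 Å for C4-O6 at the transition state.

How far has each bond come? Throughout, by bond order is meant the Wiberg bond order in the IAO basis, by charge the IAO charge, at B3LYP-D3(BJ)/def2-SVP on the data set's geometries. The calculation gives C9-O6 with a bond order of 0.57 at the transition state, C8-C9 with a bond order of 0.72 and C4-O6 with a bond order of 0.28. The fourth bond of the ring appears as C4-C8 with a bond order of 1.11. In shares of the change, C9-O6 stands at 54% of its change in bond order, and C8-C9 stands at 26% of its change in bond order. For the leaving oxygen, C4-O6 stands at 71% of its change in bond order. On the two breaking bonds, at the transition state, C8-C9 is less advanced than C4-O6. Over the set, the three forming and breaking bonds have made 50% of their change in bond order on average at the transition state.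

Where does the charge sit in the ring? The calculation puts 0.29 e on C9, -0.09 e on C8 and 0.28 e on C4. The migrating oxygen carries -0.64 e on O6.

How high is the barrier? A word on convention comes before the energies: energies are given in electronic energy at B3LYP-D3/TZVP in the gas phase, unless something else is named, and a barrier is counted from the reactant as the data set optimised it on its own. The energies are the RGD1 data set's own, at B3LYP-D3/TZVP; the set assigned the saddle point to this reaction with a trained classifier and reports no path followed from it at a DFT level; bond orders and charges are ours, at B3LYP-D3(BJ)/def2-SVP on the data set's geometries. The calculation gives a barrier of 78.5 kcal/mol in electronic energy at B3LYP-D3/TZVP in the gas phase (above the reactant as the data set optimised it on its own).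

How do the two sides compare? The calculation gives a reaction energy of 19.1 kcal/mol in electronic energy at B3LYP-D3/TZVP in the gas phase (between the molecules of the two sides, each as the data set optimised it on its own). For the way back it gives a reverse barrier of 59.4 kcal/mol in electronic energy at B3LYP-D3/TZVP in the gas phase (above the separate products, each as the data set optimised it on its own). At this level the separate products lie further above the reactant than the forecaster assumed in putting the two sides close in energy.

What became of the guesses? On the energy, the blind forecast of 46.0 kcal/mol for the barrier in electronic energy at B3LYP-D3/TZVP in the gas phase (above the reactant as the data set optimised it on its own) came out 32.5 kcal/mol too low. On the look of the saddle point, the blind forecast that the transition state would be central holds: this is a central transition state. On the carbon-carbon bond, the blind forecast of 1.95 Å for C8-C9 at the transition state came out 0.26 Å too long. On the carbon-oxygen bond that breaks, the forecast of 2.05 Å for C4-O6 came out 0.07 Å too short, which counts as a hit.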